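`CC1(O)C[C:12](C)(N)[C:6]1(C)[OH:1]>>CC(O)(C[CH:12](C)N)[C:6](C)=[O:1]` is the first reaction, and `N[c:11]1[n:5][c:3](O)o[cH:8]1>>N[C:11]1=[N:5][C:3]2(O)O[CH:8]21` is the second reaction. Do the two barriers stand in the same order, and at the same distance from each other, in every kind of energy from the electronic energy to the free energy?

The first reaction starts from `CC1(O)C[C:12](C)(N)[C:6]1(C)[OH:1]`, a cyclobutane. Its ring holds four carbon atoms, and three of them carry a methyl group. One of these three also bears a hydroxyl group that takes no part in the change. The next ring atom is a methylene carbon. Then comes C12, which carries a methyl group and an amino group. Next to it stands C6, which carries a methyl group and the hydroxyl group made of O1 and H1. C6 closes the ring back to the carbon with the spectator hydroxyl group. The ring bond C12-C6 breaks. The bond O1-H1 breaks too, and the hydrogen passes from oxygen to carbon: C12-H1 forms. C6-O1 rises to a double bond. At the transition state the reacting atoms C12, C6, O1 and H1 form a ring of four atoms. The product `CC(O)(C[CH:12](C)N)[C:6](C)=[O:1]` is an open chain. C6 is now the carbonyl carbon of a methyl ketone, and the neighbouring carbon keeps its methyl and hydroxyl groups. The methylene group comes next, and then C12, which now holds the former H1, the amino group and a methyl group. New at the end are a carbonyl group and a carbon-hydrogen bond; gone are the ring and one of the two hydroxyl groups.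

The second reaction starts from `N[c:11]1[n:5][c:3](O)o[cH:8]1`, an oxazole. Its five-membered ring holds three carbon atoms, one nitrogen and one oxygen. C11 bears an amino group, and N5 is the ring nitrogen. C3 bears a hydroxyl group and lies between N5 and the ring oxygen. C8 bears the one ring hydrogen and lies between the ring oxygen and C11. C3 and C8 are both bonded to the ring oxygen and have no bond to each other at the start. C3-C8 forms across the ring. Every bond of the starting ring is still drawn in the product. C11-C8 drops to a single bond, C3-N5 drops to a single bond, and C11-N5 rises to a double bond. The product `N[C:11]1=[N:5][C:3]2(O)O[CH:8]21` is bicyclic. The new bond divides the former ring into a three-membered ring of two carbons and the oxygen and a four-membered ring of three carbons and the nitrogen. The amino group now stands on the carbon of a carbon-nitrogen double bond, and the hydroxyl group and the ring hydrogen stand on the two carbons shared by both rings.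

Read off the drawings, the two reactions share several features. Each molecule carries an amino group and a hydroxyl group, each has one ring at the start, and each keeps all its atoms. They part in much else. The first product has no ring, the second product has two. The first reaction makes a carbonyl group; the second reaction shifts a carbon-nitrogen double bond from one side of the nitrogen to the other. The first reaction opens a ring of carbon atoms and moves a hydrogen from oxygen to carbon; the second reaction closes a bond inside a ring with two heteroatoms. On the count of molecules and on the part of hydrogen, one or more of the bonds that form or break in the first reaction end at a hydrogen atom, in the second reaction none does; both start from one molecule and end as one.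

How high is each barrier, in each kind of energy? The level is ωB97M-V/def2-TZVP on geometries from B3LYP-D3(BJ)/def2-SVP in the gas phase throughout; each barrier is counted from the minimum at the reactant end of the path. The frequencies at B3LYP-D3(BJ)/def2-SVP give the zero-point and thermal terms; the temperature is 298.15 K. From electronic energy to free energy, the first reaction's barrier in kcal/mol reads 74.6, 70.3 (zero-point energy added), 70.6 (enthalpy), 69.8 (free energy, harmonic, 1 atm), 69.8 (free energy, low modes after Grimme, 1 M). From electronic energy to free energy, the second reaction's barrier in kcal/mol reads 73.2, 70.4 (zero-point energy added), 70.6 (enthalpy), 70.3 (free energy, harmonic, 1 atm), 70.3 (free energy, low modes after Grimme, 1 M).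

What does the zero-point energy do to each barrier? In the calculation, zero-point energy shifts the first reaction's barrier by -4.3 kcal/mol and the second reaction's by -2.8 kcal/mol; 1.5 kcal/mol lies between the two steps, and the lower one is the first reaction's. The next step to look at goes from enthalpy to free energy: from enthalpy to free energy (harmonic, 1 atm) the first reaction's barrier shifts by -0.8 kcal/mol and the second's by -0.3 kcal/mol: the two steps are about the same. How do the two zero-point steps stand among other computed reactions of their kinds? The first reaction's zero-point step, -4.3 kcal/mol, lies between the first and the last tenth of the 2,900 computed reactions from one molecule with a hydrogen among the atoms whose bonds form or break: median -3.7 kcal/mol, first and last tenth -5.5 kcal/mol and -2.6 kcal/mol. -2.8 kcal/mol is the second reaction's zero-point step; the 4,051 computed reactions from one molecule with no hydrogen among the atoms whose bonds form or break have a median of -1.8 kcal/mol, with the first tenth at -3.3 kcal/mol and the last at -0.8 kcal/mol: it lies between the two tenths. The remaining change along the series is that of the standard state. A move of the standard state from 1 atm to 1 M changes neither free-energy barrier: one species goes in and one saddle point comes out in each reaction. The question of the opening can now be taken up: in electronic energy the first reaction's barrier is the higher by 1.4 kcal/mol; in free energy (low modes after Grimme, 1 M) the second reaction's is, by 0.5 kcal/mol: the order has turned round. And how does this pair stand among pairs that differ in the same way? As in 81 of 100 pairs of this kind, the reaction with a hydrogen among the atoms whose bonds form or break has the lower zero-point step.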